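`O=[C:8]([N:6]=[N+:7]=[N-:3])[c:1]1cccc(F)c1>>[N:3]#[N:7].O=[C:8]=[N:6][c:1]1cccc(F)c1`

`O=[C:8]([N:6]=[N+:7]=[N-:3])[c:1]1ccccc1Cl>>[N:3]#[N:7].O=[C:8]=[N:6][c:1]1ccccc1Cl`

Each of the two reactions drawn here, read from left to right, is a Curtius rearrangement.

Both the 3-fluorophenyl member and the 2-chlorophenyl member share one reacting unit: a benzene ring whose carbon C1 carries the carbonyl carbon C8, and C8 carries the oxygen and a chain of three nitrogens, N6, N7 and N3. Each starting molecule is a benzoyl azide with one halogen on the ring. The bond changes are the same in both reactions. C1-N6 forms, C1-C8 breaks and N6-N7 breaks, which puts the ring on N6 and splits the nitrogen chain. C8-N6 rises to a double bond, and N7-N3 rises to a triple bond.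

The one group changed is that halogen. In the 3-fluorophenyl member, fluorine stands at the meta position, two ring carbons along from C1, on an atom bonded to none of the reacting atoms. In the 2-chlorophenyl member, chlorine stands at the ortho position, on the ring carbon bonded directly to the reacting atom C1.

Each reaction gives dinitrogen, made of N3 and N7, and an aryl isocyanate in which N6 links C8 to the ring. The halogen stays on its ring carbon: the 3-fluorophenyl member gives 3-fluorophenyl isocyanate, and the 2-chlorophenyl member gives 2-chlorophenyl isocyanate.

The barriers are given in electronic energy, all of them at B3LYP-D3(BJ)/def2-SVP; no lower barrier is named where the two lie within 1.0 kcal/mol; the two barriers have the same kind of zero: the reactant at its lowest located minimum; the geometries come from the gas phase for both media.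

In the gas phase the barrier is 41.1 kcal/mol for the 3-fluorophenyl member and 36.3 kcal/mol for the 2-chlorophenyl member; between the two lies a gap of 4.8 kcal/mol, the 2-chlorophenyl member being the lower.

For the 3-fluorophenyl member the barrier in a conductor-like polarizable continuum model of acetonitrile is 38.8 kcal/mol, for the 2-chlorophenyl member it is 34.4 kcal/mol, a gap of 4.4 kcal/mol with the 2-chlorophenyl member as the lower.

The change from the gas phase to the conductor-like model of acetonitrile moves the 3-fluorophenyl member's barrier by -2.3 kcal/mol and the 2-chlorophenyl member's by -1.9 kcal/mol; the gap between the two, counted as the 2-chlorophenyl member's barrier less the 3-fluorophenyl member's, changes from -4.8 kcal/mol to -4.4 kcal/mol, by 0.4 kcal/mol.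

For the 238 pairs counted in this class, which 183 reactions make up, the median size of a barrier's move is 1.4 kcal/mol, that of a gap's move 0.3 kcal/mol; 0.7 kcal/mol or less is the move of eight gaps in ten; 100 of the pairs have a gap that is called in the gas phase: in the conductor-like model of acetonitrile the order is kept in 85 of these, turned round in none and too close to call in 15; this pair is one of those counted.

As for a further pair of this class, the gap in the gas phase stands for the gap in the conductor-like model of acetonitrile, give or take 0.7 kcal/mol in eight cases of ten; against a gap's 0.3 kcal/mol, a barrier's own median move is 1.4 kcal/mol: twice as much or more; how true the continuum model is lies outside these numbers.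

This pair's gap moves by 0.4 kcal/mol, within the allowance of 0.7 kcal/mol; the 2-chlorophenyl member has the lower barrier in the gas phase and in the conductor-like model of acetonitrile alike: the order holds.

How often such an estimate holds was counted on some computed cases of the class; for further cases it may hold less often.

B3LYP-D3(BJ)/def2-SVP puts the gas-phase barriers too high: on the same geometries ωB97M-V/def2-TZVP gives 31.9 kcal/mol for the 3-fluorophenyl member and 27.0 kcal/mol for the 2-chlorophenyl member.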